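`COC(=O)[C:5](C(C)=O)=[N+:3]=[N-:8].C/[CH:1]=[CH:6]\OC(F)(F)F`

Consider first what sits at the reacting atoms. The diazo carbon C5 carries a methyl ester group and an acetyl group, and it is double-bonded to N3, which leads on to the terminal nitrogen N8. In the alkene, C6 bears a trifluoromethoxy group and C1 a methyl group, and these two substituents stand cis to each other. The reaction as drawn is `COC(=O)[C:5](C(C)=O)=[N+:3]=[N-:8].C/[CH:1]=[CH:6]\OC(F)(F)F>>COC(=O)[C@@:5]1(C(C)=O)[N:3]=[N:8][C@@H:1](C)[C@H:6]1OC(F)(F)F`.

As drawn, from left to right, this step is a 1,3-dipolar cycloaddition of a diazo compound to an alkene.

Two bonds form, C5-C6 and N8-C1. C5-N3 drops to a single bond, and so does C6-C1. The product is a ring of five atoms.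

From these structures the forecaster reasoned that the ester and acetyl groups on C5 would lower the dipole's empty orbital and help the addition. It reasoned that the weakly donating trifluoromethoxy group would offer a poor match to that orbital. To the forecaster, the cis alkene should also hamper the approach. For the overall change, the forecaster reasoned that trading pi bonds for sigma bonds would be strongly downhill. It expected the lost conjugation at the diazo carbon and the new quaternary centre at C5 to take back part of that.

To put numbers on the step, unless something else is named, barriers are counted from the separated molecules and given in electronic energy, in the gas phase, at ωB97M-V/def2-TZVP//B3LYP-D3(BJ)/def2-SVP. The calculation finds a barrier that comes to 24.6 kcal/mol above the separated molecules, in electronic energy at ωB97M-V/def2-TZVP//B3LYP-D3(BJ)/def2-SVP in the gas phase. As for the height of the saddle point, the blind forecast of 19.0 kcal/mol for the barrier in electronic energy above the separated molecules at ωB97M-V/def2-TZVP//B3LYP-D3(BJ)/def2-SVP in the gas phase turned out 5.6 kcal/mol too low.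

This one saddle point can be quoted in several kinds of energy. Including zero-point energy gives a barrier that comes to 25.7 kcal/mol above the separated molecules, in electronic energy with zero-point energy at ωB97M-V/def2-TZVP//B3LYP-D3(BJ)/def2-SVP in the gas phase. The enthalpy of activation is the heat content of the saddle point minus that of the separated molecules at constant pressure, with vibrational, rotational and translational energy included. Its value here is a barrier that comes to 25.1 kcal/mol above the separated molecules, in enthalpy at ωB97M-V/def2-TZVP//B3LYP-D3(BJ)/def2-SVP in the gas phase. Passing to free energy yields a barrier that comes to 40.0 kcal/mol above the separated molecules, in free energy (harmonic, 1 atm) at ωB97M-V/def2-TZVP//B3LYP-D3(BJ)/def2-SVP in the gas phase. The treatment of the low modes then gives a barrier that comes to 40.8 kcal/mol above the separated molecules, in free energy (low modes after Grimme, 1 atm) at ωB97M-V/def2-TZVP//B3LYP-D3(BJ)/def2-SVP in the gas phase. A change of standard state gives a barrier that comes to 38.1 kcal/mol above the separated molecules, in free energy (harmonic, 1 M) at ωB97M-V/def2-TZVP//B3LYP-D3(BJ)/def2-SVP in the gas phase. Combining both changes gives a barrier that comes to 38.9 kcal/mol above the separated molecules, in free energy (low modes after Grimme, 1 M) at ωB97M-V/def2-TZVP//B3LYP-D3(BJ)/def2-SVP in the gas phase.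

The structures can also be kept while the method of the energy changes. With the saddle point and the minima on both sides kept as optimised at B3LYP-D3(BJ)/def2-SVP, the barrier in electronic energy above the separated molecules in the gas phase comes to 18.4 kcal/mol at B3LYP-D3(BJ)/def2-SVP, 24.7 kcal/mol at B3LYP-D3(BJ)/def2-TZVP, 23.6 kcal/mol at M06-2X/6-311+G(d,p), 24.9 kcal/mol at ωB97X-D/6-311+G(d,p) and 24.6 kcal/mol at ωB97M-V/def2-TZVP. Taken one at a time, going from B3LYP-D3(BJ)/def2-SVP to B3LYP-D3(BJ)/def2-TZVP//B3LYP-D3(BJ)/def2-SVP, in electronic energy in the gas phase, raises the barrier, counted from the separated molecules, by 6.3 kcal/mol. Going from B3LYP-D3(BJ)/def2-SVP to M06-2X/6-311+G(d,p)//B3LYP-D3(BJ)/def2-SVP, in electronic energy in the gas phase, raises the barrier, counted from the separated molecules, by 5.2 kcal/mol. Going from B3LYP-D3(BJ)/def2-SVP to ωB97X-D/6-311+G(d,p)//B3LYP-D3(BJ)/def2-SVP, in electronic energy in the gas phase, raises the barrier, counted from the separated molecules, by 6.5 kcal/mol.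

The step leads to the cyclic product. The step has a reaction energy of -24.2 kcal/mol between the separate, relaxed molecules of the two sides, in electronic energy at ωB97M-V/def2-TZVP//B3LYP-D3(BJ)/def2-SVP in the gas phase. The blind forecast of -29.0 kcal/mol for the reaction energy in electronic energy between the separate, relaxed molecules of the two sides at ωB97M-V/def2-TZVP//B3LYP-D3(BJ)/def2-SVP in the gas phase turned out 4.8 kcal/mol too low. The path has a reaction energy of -17.1 kcal/mol between the minima at the two ends of the path, in electronic energy at ωB97M-V/def2-TZVP//B3LYP-D3(BJ)/def2-SVP in the gas phase. The same path shows a reaction energy of -9.2 kcal/mol between the minima at the two ends of the path, in electronic energy at B3LYP-D3(BJ)/def2-SVP in the gas phase.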